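The forecaster had the two drawn structures, the list of bonds that change, and the method and medium to be used. It had no geometry, no energy and no bond order from any calculation.

What do the structures show? The reactant `[CH:10]#[C:7][c:5]1[cH:8][cH:1][n:4][nH]1` is a five-membered ring with two adjacent nitrogen atoms, and its ring carbon C5 carries an ethynyl group made of C7 and C10. The terminal hydrogen H10 stands on C10. In the product `[C-:10]#[C:7][C+:5]1[CH2:8][CH:1]=[N:4]N1` that hydrogen stands on the ring carbon C8, the neighbour of C5. The C10-H10 bond breaks and the C8-H10 bond forms. As drawn, the product has a negative formal charge on C10 and a positive one on C5. The atoms H10, C10, C7, C5 and C8 make up a ring of five at the transition state.

How high did the forecaster think the climb would be? The forecaster reasoned that the straight ethynyl group keeps H10 away from C8 in the reactant, so that the chain would have to bend at C7 and C10 at a cost in energy. It reasoned further that the product would pay for separated charges with no surrounding medium to ease them. The ring was also expected to give up its cyclic conjugation once C8 became saturated. From these three costs the forecaster concluded that the barrier should stand above those of ordinary hydrogen shifts.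

Where did the forecaster think the saddle point would lie? The forecaster argued that a step this costly should have a transition state close to the product in character. The hydrogen was therefore expected to be nearer to C8 than to C10. The breaking bond should then be stretched past its normal length, and the forming bond was expected to be only somewhat beyond a normal bond from carbon to hydrogen.

What does the calculation give for the geometry? The hydrogen starts with C10-H10 measuring 1.07 Å at the reactant end of the path. At the saddle point the calculation gives lengths of 1.43 Å for C8-H10 and 1.42 Å for C10-H10 at the transition state, and the journey ends with C8-H10 measuring 1.10 Å at the product end of the path.

How far have the two bonds changed there? A convention is needed for this: by bond order is meant the Wiberg bond order in the IAO basis, by charge the IAO charge, at B3LYP-D3(BJ)/def2-SVP. With that settled, the calculation gives a bond order of 0.42 for C8-H10 at the transition state and a bond order of 0.46 for C10-H10. On the average of the pair, the two forming and breaking bonds have made 49% of their change in bond order on average. The calculation also gives a synchronicity of 0.95 at the transition state, and the path has a single stage.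

Does the hydrogen carry charge as it crosses? The calculation puts 0.19 e on H10 at the reactant end of the path and 0.19 e on H10 at the transition state. The receiving carbon has -0.28 e on C8.

What does the transfer cost? For the energies, what follows is electronic energy at ωB97M-V/def2-TZVP on geometries from B3LYP-D3(BJ)/def2-SVP in the gas phase wherever nothing else is named, with each barrier counted from the minimum at the reactant end of the path. The calculation gives a 102.3 kcal/mol barrier in electronic energy above the minimum at the reactant end of the path at ωB97M-V/def2-TZVP//B3LYP-D3(BJ)/def2-SVP in the gas phase. The two ends of the path are separated by a reaction energy of 57.3 kcal/mol in electronic energy between the minima at the two ends of the path at ωB97M-V/def2-TZVP//B3LYP-D3(BJ)/def2-SVP in the gas phase.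

Now the verdicts, item by item. On the barrier: the blind forecast of 85.0 kcal/mol for the barrier in electronic energy above the minimum at the reactant end of the path at ωB97M-V/def2-TZVP//B3LYP-D3(BJ)/def2-SVP in the gas phase came out 17.3 kcal/mol too low. On the forming bond: the blind forecast of 1.30 Å for C8-H10 at the transition state came out 0.13 Å too short, which counts as a hit. On the breaking bond: the forecast of 1.50 Å for C10-H10 came out 0.08 Å too long, which counts as a hit. On the position of the saddle point: the blind forecast that the transition state would be late does not hold: the saddle point is central.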